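Start with the drawing, and read it slowly. The reactant `C=[C:1]1O[CH:8]=[CH:3][NH:5]1` is a ring of five atoms. C1 carries a methylene group outside the ring through a double bond, and inside the ring it is bonded to the oxygen on one side and to N5 on the other. N5 bears a hydrogen and is joined to C3. C3 is doubly bonded to C8, and C8 is bonded to the same ring oxygen. You have, then, an oxygen with C1 and C8 as its two neighbours, and a nitrogen bridging C1 and C3.

Now the product, `[H]/[N:5]=[CH:3]/[C@H:8]1O[C:1]1=C`. What has happened to the ring? The oxygen still holds C1 and C8, and these two carbons are now bonded to each other, so a ring of three atoms stands where the ring of five was. The methylene group is still on C1. The nitrogen has left C1 and sits at the end of a side chain on C8.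

List the changes with me. C1-C8 forms. N5-C1 breaks. N5-C3 rises to a double bond, and C8-C3 drops to a single bond. At the transition state the reacting atoms C1, C8, C3 and N5 form a ring of four atoms.

What is open? Where do the atoms stand at the two ends of the stretch in which the bonds change? Which of the two bonds at C1 changes before the other? How high is the barrier?

Two conventions, and then we walk. On the bookkeeping of bonds, the bond orders are of Wiberg's kind, in the IAO basis and the charges are IAO charges. On the energies, energies are given in electronic energy at B3LYP-D3(BJ)/def2-SVP in the gas phase, unless something else is named, and a barrier is counted from the minimum at the reactant end of the path.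

Look at C1 near the reactant end, and keep your eye on both its partners, C8 and N5. In the calculation, at 4% of the stretch of the path in which the bonds change the electronic energy at B3LYP-D3(BJ)/def2-SVP in the gas phase is 21.1 kcal/mol above the minimum at the reactant end of the path, with C1-C8 at 2.14 Å (bond order 0.01), N5-C1 at 1.55 Å (0.97).

Now go to the other end of the stretch and look at the same two distances again. There, at 98% of that stretch the energy is 57.2 kcal/mol, with C1-C8 at 1.54 Å (bond order 0.92), N5-C1 at 2.33 Å (0.05).

Compare the two sets of values yourself. Which partner of C1 moves before the other? As for the sequence, along the path N5-C1 changes before C1-C8.

And where on this stretch is the top? Computed on the same path, the transition state comes at 65% of the stretch of the path in which the bonds change.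

How high is that top? The optimised saddle point stands at a barrier of 84.6 kcal/mol in electronic energy above the minimum at the reactant end of the path at B3LYP-D3(BJ)/def2-SVP in the gas phase. On the same geometry, the second level of theory yields a barrier of 84.2 kcal/mol in electronic energy above the minimum at the reactant end of the path at ωB97M-V/def2-TZVP//B3LYP-D3(BJ)/def2-SVP in the gas phase.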